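Start with what the drawing allows, and nothing else. The step as drawn is `O=[S@@:3](c1ccccc1F)[O:1][CH2:5][C:7]#[CH:2]>>O=[S@:3](c1ccccc1F)([CH:2]=[C:7]=[CH2:5])=[O:1]`. On the left, S3 carries a fluorophenyl ring, a doubly bonded oxygen and O1. O1 links sulfur to the methylene carbon C5, C5 stands next to the alkyne carbon C7, and C2 is the terminal alkyne carbon with its one hydrogen. On the right, sulfur holds the ring, both oxygens and C2. The labels make two changes plain: C2-S3 forms and C5-O1 breaks. In the drawing, C7-C5 rises to a double bond and O1-S3 rises to a double bond, while C2-C7 is triple on the left and double on the right. The reacting atoms make up a ring of five atoms at the transition state.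

The step drawn here, read from left to right, is a [2,3] rearrangement of a propargyl sulfinate to an allenyl sulfone.

How high is the barrier of this one saddle point? Before any figure can mean anything, a sceptic has to ask which kind of energy it is and from which minimum it is counted. Does the figure stay put when either choice is changed?

The level is ωB97M-V/def2-TZVP//B3LYP-D3(BJ)/def2-SVP in the gas phase, the energies are given in electronic energy and a barrier is counted from the reactant at its lowest located minimum, unless something else is named. The calculation finds a 30.8 kcal/mol barrier in electronic energy above the reactant at its lowest located minimum at ωB97M-V/def2-TZVP//B3LYP-D3(BJ)/def2-SVP in the gas phase.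

What happens once the vibrations enter? With zero-point energy included, the step has a 30.4 kcal/mol barrier in electronic energy with zero-point energy above the reactant at its lowest located minimum at ωB97M-V/def2-TZVP//B3LYP-D3(BJ)/def2-SVP in the gas phase. Enthalpy is the next kind to test, and here the step shows a 29.6 kcal/mol barrier in enthalpy above the reactant at its lowest located minimum at ωB97M-V/def2-TZVP//B3LYP-D3(BJ)/def2-SVP in the gas phase. How large is that shift when taken directly? At B3LYP-D3(BJ)/def2-SVP in the gas phase, enthalpy in place of electronic energy lowers the barrier, counted from the reactant at its lowest located minimum, by 1.2 kcal/mol.

Free energy asks for further choices. The harmonic treatment yields a 31.6 kcal/mol barrier in free energy (harmonic, 1 atm) above the reactant at its lowest located minimum at ωB97M-V/def2-TZVP//B3LYP-D3(BJ)/def2-SVP in the gas phase. And if the low modes are handled differently? The treatment after Grimme yields a 31.1 kcal/mol barrier in free energy (low modes after Grimme, 1 atm) above the reactant at its lowest located minimum at ωB97M-V/def2-TZVP//B3LYP-D3(BJ)/def2-SVP in the gas phase.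

The standard state names the reference at which each species enters a free energy, a fixed pressure for a gas and a fixed concentration for a dissolved species. With a concentration as the reference, the harmonic treatment yields a 31.6 kcal/mol barrier in free energy (harmonic, 1 M) above the reactant at its lowest located minimum at ωB97M-V/def2-TZVP//B3LYP-D3(BJ)/def2-SVP in the gas phase. The treatment after Grimme then yields a 31.1 kcal/mol barrier in free energy (low modes after Grimme, 1 M) above the reactant at its lowest located minimum at ωB97M-V/def2-TZVP//B3LYP-D3(BJ)/def2-SVP in the gas phase.

That leaves the starting point of the count. The path itself begins at a minimum of the reactant, and that minimum is a starting point of its own. From it the calculation gives a 28.4 kcal/mol barrier in electronic energy above the minimum at the reactant end of the path at ωB97M-V/def2-TZVP//B3LYP-D3(BJ)/def2-SVP in the gas phase.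

Where does the step lead?

The step shows a reaction energy that comes to -1.3 kcal/mol in electronic energy between the minima at the two ends of the path at B3LYP-D3(BJ)/def2-SVP in the gas phase. It has a reaction energy that comes to -13.5 kcal/mol in electronic energy between the minima at the two ends of the path at ωB97M-V/def2-TZVP//B3LYP-D3(BJ)/def2-SVP in the gas phase.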